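`COC(=O)C[C:9]1([O:8][C:2](SC)=[S:4])CC[CH2:3]1`

Two groups sit on the ring carbon C9 in the reaction as drawn, `COC(=O)C[C:9]1([O:8][C:2](SC)=[S:4])CC[CH2:3]1>>COC(=O)C[C:9]1=[CH:3]CC1.CS[C:2](=[O:8])[SH:4]`: a methylene that carries a methyl ester, and O8, the oxygen of a dithiocarbonate group; next to C9 in the four-membered ring stands C3, a methylene that holds H3. As drawn, from left to right, this step is a Chugaev elimination. In the reactant `COC(=O)C[C:9]1([O:8][C:2](=[S:4])SC)CC[CH2:3]1`, O8 is joined by a single bond to C2, and C2 carries a methylthio group and the sulfur S4, which is doubly bonded to it. C9 bears no hydrogen of its own. The right side has two molecules. One is `COC(=O)C[C:9]1=[CH:3]CC1`, a cyclobutene with the ester side chain on the alkene carbon C9 and with C3 as the other alkene carbon, which keeps one hydrogen. The other is `CS[C:2](=[O:8])[SH:4]`, in which C2 holds O8 as a carbonyl oxygen, along with the methylthio group and S4, now a thiol sulfur bearing the former H3. The new bond is H3-S4: H3 passes from C3 to S4, and H3-C3 breaks. C9-O8 breaks as well, and the reactant parts into these two molecules. C3-C9 rises to a double bond, O8-C2 rises to a double bond, and C2-S4 drops to a single bond. All energies are electronic energies in the gas phase; both levels are run on one set of geometries, from B3LYP-D3(BJ)/def2-SVP; each reaction energy is taken between the separate, relaxed molecules of the two sides. For this step the calculation gives a reaction energy of 20.8 kcal/mol at B3LYP-D3(BJ)/def2-SVP and of 14.4 kcal/mol at B3LYP-D3(BJ)/def2-TZVP; the shift is -6.4 kcal/mol. For this class (224 counted steps), the median shift is -6.0 kcal/mol and eight of ten fall between -7.4 kcal/mol and -5.0 kcal/mol; not among those counted, this step lies inside that span. Given a further step of the class, the estimate of the reaction energy at B3LYP-D3(BJ)/def2-TZVP is the value at B3LYP-D3(BJ)/def2-SVP less 6.0 kcal/mol; 1.4 kcal/mol is the margin (how far that span reaches from its median); the margin is on the shift between the two levels alone, not on how accurate either level is. For this step the rule yields 20.8 kcal/mol less 6.0 kcal/mol, that is 14.8 kcal/mol; at B3LYP-D3(BJ)/def2-TZVP the calculation gives 14.4 kcal/mol, a gap of 0.4 kcal/mol, inside the margin; the rule aside, 6.4 kcal/mol separates the value at B3LYP-D3(BJ)/def2-SVP from the value at B3LYP-D3(BJ)/def2-TZVP.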